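Two bonds have to be reckoned with in `C=[C:1]([C:6](C)=O)/[CH:8]=[N:5]/N>>C=[C:1]=[CH:8][N:5](N)[C:6](C)=O`: C6-N5 has to be made and C6-C1 has to be broken. The steps of its class are taken from two public data sets and computed anew: those in which the same pattern of bonds between the same elements forms, breaks and changes in order. The reactant, `C=[C:1]([C:6](C)=O)/[CH:8]=[N:5]/N`, is an open-chain hydrazone that also holds a ketone. C1 is the branching point of the chain: it carries no hydrogen, is double-bonded to a terminal methylene carbon and is singly bonded to C6 and to C8. C6 is the carbonyl carbon of an acetyl group, and it bears a methyl group and the carbonyl oxygen besides its bond to C1. C8 carries one hydrogen and is joined to C1 by a single bond and to N5 by a double bond. N5 is the imine nitrogen of the hydrazone, and its one further neighbour is an amino nitrogen, which carries no label. Neither structure has a formal charge, and reactant and product are isomers. The acetyl group changes its point of attachment from C1 to N5, which stands two bonds along the chain through C8. In the same step C1-C8 rises to a double bond and C8-N5 drops to a single bond. At the saddle point the reacting atoms C1, C6, N5 and C8 form a ring of four atoms. The product, `C=[C:1]=[CH:8][N:5](N)[C:6](C)=O`, is an allene: C1 is now double-bonded to both the methylene carbon and C8, and N5 is now an amide nitrogen bearing the acetyl group, the amino group and C8. Barriers from the minimum at the reactant end of the path, in electronic energy, in the gas phase, on geometries optimised at B3LYP-D3(BJ)/def2-SVP. -0.4 kcal/mol: by so much this step's barrier moves from B3LYP/def2-SVP, 64.1 kcal/mol, to B3LYP-D3(BJ)/def2-SVP, 63.7 kcal/mol. Among the 282 steps of its class computed alike the median move is -0.1 kcal/mol; between -0.8 kcal/mol and +0.5 kcal/mol lie eight of ten: this step lies inside that span. A small median move, -0.1 kcal/mol: what counts on a next step of this class computed alike is the allowance, 0.7 kcal/mol around the barrier at B3LYP/def2-SVP with the median added: it held in eight of ten or more of these steps. On this step itself 64.1 kcal/mol with the median added gives 64.0 kcal/mol, 0.3 kcal/mol from the 63.7 kcal/mol at B3LYP-D3(BJ)/def2-SVP: within that allowance; without the median added the miss is 0.4 kcal/mol; this step is itself among the 282 steps counted.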